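Which bonds have to be made, and which have to be broken, in `[CH:4]#[N+:8][CH2-:1].CC(C)C(=O)[CH:9]=[CH2:5]>>CC(C)C(=O)[C@H:9]1[CH:4]=[N:8][CH2:1][CH2:5]1`?

As drawn, from left to right, this step is a 1,3-dipolar cycloaddition of a nitrile ylide to an alkene.

Two bonds form, C4-C9 and C1-C5, and each joins an atom of one molecule to an atom of the other. No bond breaks. C9-C5 drops to a single bond.

What does the nitrile ylide bring? In `[CH:4]#[N+:8][CH2-:1]` three heavy atoms stand in a chain: C4, N8 and C1. C4 carries one hydrogen and is joined to N8 by a triple bond. N8 bears the formal positive charge and no hydrogen. C1 carries two hydrogens and the formal negative charge, and a single bond links it to N8. The two formal charges cancel, so the molecule is neutral overall.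

What does the alkene bring? In `CC(C)C(=O)[CH:9]=[CH2:5]` a ketone carbonyl group has an isopropyl group on one side and a vinyl group on the other. C9 is the vinyl carbon attached to the carbonyl carbon, and it carries one hydrogen. C5 is the methylene end of the vinyl group, with two hydrogens.

Which end meets which? C4, the end of the chain with one hydrogen, bonds to C9, the alkene carbon that bears the carbonyl group. C1, the methylene end of the chain, bonds to C5, the methylene end of the alkene.

What is new in the product? `CC(C)C(=O)[C@H:9]1[CH:4]=[N:8][CH2:1][CH2:5]1` has a five-membered ring of C9, C4, N8, C1 and C5, with a double bond between C4 and N8 and no formal charges. C9 is now a stereocentre, bearing one hydrogen and the isopropyl ketone group.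

Gas phase, electronic energies, barriers from the complex of the two partners; the geometries come from B3LYP-D3(BJ)/def2-SVP. A complex of the two molecules lies 7.2 kcal/mol below them at B3LYP-D3(BJ)/def2-SVP, and the saddle point 2.4 kcal/mol below them: counted from the separated molecules the barrier would be negative, so the barriers here count from the complex. One caution: in a basis of this size each partner borrows the other's basis functions once the two are close, which lowers the complex and the transition state by a few kcal/mol against the separated molecules (basis-set superposition).

This step's barrier reads 4.8 kcal/mol at B3LYP-D3(BJ)/def2-SVP and 6.5 kcal/mol at ωB97M-V/def2-TZVP, a move by +1.7 kcal/mol. Eight of ten of the 193 steps of its class computed alike show a move between +0.5 kcal/mol and +1.9 kcal/mol, with a median of +1.3 kcal/mol: this step lies inside that span. In eight of ten or more of these steps the class's median, added to the barrier at B3LYP-D3(BJ)/def2-SVP, gave the barrier at ωB97M-V/def2-TZVP to within 0.8 kcal/mol: on a next step of the class computed alike allow for that much. For this step too the sum came within the allowance: 6.1 kcal/mol, 0.4 kcal/mol from its barrier at ωB97M-V/def2-TZVP; taken as it is, the barrier at B3LYP-D3(BJ)/def2-SVP misses that at ωB97M-V/def2-TZVP by 1.7 kcal/mol; this step is itself among the 193 steps counted.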